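To name the bonds that have to be made and broken by their atom labels, you need the drawing in front of you: `CC[C@:3]1(c2ccco2)[CH2:7][C:1](=O)[O:6]1>>CC[C:3](c1ccco1)=[O:6].O=[C:1]=[CH2:7]`. The step drawn here, read from left to right, is a [2+2] cycloreversion of a beta-lactone to a ketene and a carbonyl compound. What do you have on the left? One molecule, with a four-membered ring of C3, C7, C1 and O6. Walk round that ring with me. C1 is the carbonyl carbon of the lactone: it carries a doubly bonded oxygen outside the ring, and that oxygen has no label. C1 is bonded to O6 on one side and to C7 on the other. C7 is a methylene carbon with two hydrogens, and it links C1 to C3. O6 is the ring oxygen, and it links C1 to C3 along the other side of the ring. C3 is the stereocentre of the molecule. Besides C7 and O6, it bears an ethyl group and a furan ring, attached through the furan carbon next to the furan oxygen. Which bonds go? Two ring bonds break, C7-C3 and O6-C1, and they stand opposite each other in the ring. What about the bonds that are made? C7-C1 rises to a double bond, and C3-O6 rises to a double bond. Do the ethyl group and the furan ring take part? None of their bonds is among those that change. On the right you now have two molecules. C1 and C7 make up ketene, `[CH2:7]=[C:1]=O`, with C1 bearing its carbonyl oxygen and C7 its two hydrogens. C3 and O6 make up the carbonyl group of a ketone, `CC[C:3](=[O:6])c1ccco1`, with the ethyl group and the furan ring as the other two substituents on C3.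

Electronic energies in the gas phase, barriers from the reactant at its lowest located minimum; both levels on geometries from B3LYP-D3(BJ)/def2-SVP. The barrier of this step: 51.0 kcal/mol at M06-2X/def2-TZVP; 53.0 kcal/mol at ωB97M-V/def2-TZVP; the move, +2.0 kcal/mol. Among the 161 steps of its class computed alike the median move is +0.7 kcal/mol; between +0.1 kcal/mol and +1.6 kcal/mol lie eight of ten: this step lies over the upper end of that span. The barrier at M06-2X/def2-TZVP with the class's median added came within 0.9 kcal/mol of the barrier at ωB97M-V/def2-TZVP in eight of ten or more of these steps: allow for as much on a next step of the class. On this step itself 51.0 kcal/mol with the median added gives 51.7 kcal/mol, 1.3 kcal/mol from the 53.0 kcal/mol at ωB97M-V/def2-TZVP: outside that allowance.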